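Class, what price does this molecule pay for the one step on the board? Look at the reaction as drawn: `n1(cnc2c(nccc12)N)[C@H:7]([C@H:4](CO)[O:1][C:8](C)=[O:2])CCCCCC>>C(C)CCCC/[C:7](n1c2c(c(ncc2)N)nc1)=[CH:4]\CO.C[C:8](=[O:1])[OH:2]`. In kind, the step is a loss of acetic acid from an acetate.

You can read a good deal off the labels alone. In the reactant, C4 carries O1 of the acetate, and its neighbour C7 carries H7. C7 also bears a hexyl chain and, through a ring nitrogen, the fused pair of rings with its amino group. C4 also bears the hydroxymethyl group.

What has to change? In the products, the former H7 is bonded to O2, so O2-H7 forms, while C4-O1 breaks and C7-H7 breaks. That makes one bond forming and two breaking. Now look at the rest of the drawing. C7-C4 becomes a double bond, O1-C8 rises to a double bond, and C8-O2 becomes single. Acetic acid is the second product.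

That leaves you with some open questions. How long are the three changing bonds at the saddle point? Where does H7 stand between C7 and O2? What bond orders do the atoms share there?

Begin with the bonds that break: the reactant has C7-H7 of length 1.09 Å in the path's first minimum and C4-O1 measuring 1.44 Å at the start of the path. Against these stand lengths of 1.25 Å for O2-H7 and 1.94 Å for C4-O1 and 1.37 Å for C7-H7 at the saddle point. Acetic acid, for its part, carries O2-H7 measuring 0.98 Å at the path's end.

What about the bond orders? Note that GFN2-xTB gave the bond orders, of Wiberg's kind. The three drawn bonds show a bond order of 0.41 for O2-H7 at the transition state, a bond order of 0.35 for C4-O1 and a bond order of 0.39 for C7-H7. Inside the acetate, C8 has a bond order of 1.40 for C8-O2 and a bond order of 1.48 for O1-C8. And between the two carbons, you find a bond order of 1.36 for C7-C4.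

Now for the price itself. Both geometries and energies were produced by OrbMol v2 (a neural network potential). The potential was trained to match ωB97M-V with def2-TZVPD. Every electronic energy includes a correction from a small network taught on like steps at the potential's target DFT level. For the energies, gas-phase electronic energy is meant, measured from the path's first minimum. The calculation returns a 53.6 kcal/mol barrier for this step. A single starting conformer stands behind the barrier.

And where does the step finish? Its balance is an energy change of 14.0 kcal/mol from start to end of the path, where the products lie together as one complex. The electronic energies include no zero-point energy, while a hydrogen moves in this step.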